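Here is the step on the board, and I want you to read the groups off it before anything else: `[CH:8]#[N+:7][NH-:4].COC(OC)[CH:9]=[CH2:6]>>COC(OC)[C@H:9]1[NH:4][N:7]=[CH:8][CH2:6]1`. The step drawn here, read from left to right, is a 1,3-dipolar cycloaddition of a nitrile imine to an alkene.

What sits on the reacting atoms? Take the left-hand partner with three heavy atoms. C8 carries one hydrogen, N7 in the centre carries none and bears the positive formal charge, and N4 carries one hydrogen and the negative formal charge. And the alkene? C6 is a methylene end with two hydrogens, while C9 bears one hydrogen and a dimethoxymethyl group: a carbon with two methoxy groups and a hydrogen of its own.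

What do you find on the right-hand side? One neutral molecule, a ring of five atoms that runs C9, N4, N7, C8, C6. Which bonds are new? Two bonds form, C8-C6 and N4-C9. Which are gone? The triple bond and the alkene double bond: C8-N7 drops to a double bond, and C6-C9 drops to a single bond. The formal charges are gone as well. And C9, now bonded to N4, is drawn as a stereocentre, with the dimethoxymethyl group on it.

Electronic energies in the gas phase are used throughout; each reaction energy is taken between the separate, relaxed molecules of the two sides; both levels are run on one set of geometries, from B3LYP-D3(BJ)/def2-SVP. From M06-2X/def2-TZVP to ωB97M-V/def2-TZVP this step's reaction energy goes from -69.6 kcal/mol to -72.2 kcal/mol: a shift of -2.6 kcal/mol. Among the 323 steps counted for this class, the shift has its median at -3.4 kcal/mol; -4.1 kcal/mol to -2.9 kcal/mol holds eight of ten; this step, one of those counted, lies over that span. With a further step of this class in hand, take 3.4 kcal/mol off its reaction energy at M06-2X/def2-TZVP to estimate the one at ωB97M-V/def2-TZVP, allowing 0.7 kcal/mol (how far that span reaches from its median); the margin tells how well the one level can stand in for the other in this class, not how accurate either is. For this step the rule yields -69.6 kcal/mol less 3.4 kcal/mol, that is -73.0 kcal/mol; the value computed at ωB97M-V/def2-TZVP is -72.2 kcal/mol; the difference, 0.8 kcal/mol, is outside the margin.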